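Note to self on this one: read the structures through before touching any energy.

What sits at the reacting atoms in `c1coc([C:9](/[CH:7]=[CH:1]/CCC[CH:3]=[CH2:4])=[CH2:2])c1>>c1coc([C:9]2=[CH:7][C@@H:1]3CCC[C@H:3]3[CH2:4][CH2:2]2)c1`? C9 carries a furan ring, bonded through the carbon next to the ring oxygen, and it is double-bonded to the methylene end C2. C7 has one hydrogen, is singly bonded to C9 and is double-bonded to C1. C1 has one hydrogen as well and carries a chain of three methylene groups. That chain ends at C3, which has one hydrogen and is double-bonded to the methylene end C4.

So C9-C2 and C1-C7 are the two double bonds of a diene unit, linked through the single bond C7-C9, and C3-C4 is an alkene at the other end of the chain. The ends of the diene unit are C1 and C2. The furan ring has no labelled atom, and its bonds stay as drawn on both sides of the arrow.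

Now across the arrow. C1-C3 forms and C2-C4 forms, all in the same step. C1-C7 drops to a single bond, C9-C2 drops to a single bond, C3-C4 drops to a single bond, and C7-C9 rises to a double bond. The product has a new six-membered ring that runs C1, C7, C9, C2, C4, C3. A five-membered ring shares C1 and C3 with it, closed by the three methylene groups of the chain. The furan ring stays on C9, which is now an alkene carbon of the six-membered ring.

How high is the saddle point between these two structures?

No structure was relaxed in a solvent: each number there rests on single points at the gas-phase geometries and is set against the gas phase; energies are electronic, at B3LYP-D3(BJ)/def2-SVP, the barrier counted from the minimum at the reactant end of the path; 0.5 kcal/mol or less counts as about the same. For this ring closure the calculation finds a barrier of 18.0 kcal/mol in the gas phase. Acetonitrile raises the barrier by 0.3 kcal/mol in the conductor-like model and lowers it by 0.2 kcal/mol in SMD: both count as about the same as in the gas phase. Toluene raises the barrier by 0.2 kcal/mol in the conductor-like model and lowers it by 0.1 kcal/mol in SMD: both count as about the same as in the gas phase. Between the two solvents in the conductor-like model the barrier differs by 0.1 kcal/mol, which counts as about the same. By charge is meant the IAO charge. The labelled atoms are the four carbons of the diene unit, C1, C7, C9 and C2, and the two alkene carbons C3 and C4: C1-C3 and C2-C4 form, C7-C9 rises to a double bond, and C1-C7, C9-C2 and C3-C4 drop to single bonds. The labelled atoms bear about as much charge, whatever its sign, at the transition state as at the reactant end of the path. Of every 100 steps computed alike whose labelled atoms bear about as much charge, signs aside, at the transition state, acetonitrile in the conductor-like model lowers the barrier in 46, leaves it about the same in 36 and raises it in 18: this step is one of the 36 with about the same barrier; in SMD acetonitrile leaves this step's barrier about the same.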